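The question is by which sequence of bond changes the step `CC1(C)CC(=O)[N-:7]/[N+:1]1=[CH:4]/C.C[CH:9]=[O:2]>>CC1(C)CC(=O)[N:7]2[N:1]1[C@H:4](C)[C@@H:9](C)[O:2]2` runs, and how high its barrier is.

At the reactant end stand two separate molecules, with no bond between them. One of them, `C/[CH:4]=[N+:1]1/[N-:7]C(=O)CC1(C)C`, is a five-membered ring of two nitrogens and three carbons, with two methyl groups on one ring carbon and a carbonyl group on another. N1 bears the positive formal charge and is double-bonded to C4, which carries a methyl group and a hydrogen. N7, its neighbour in the ring, bears the negative formal charge and is bonded to the ring's carbonyl carbon. The other molecule, `C[CH:9]=[O:2]`, has a double bond between C9 and O2, and C9 carries a methyl group and a hydrogen.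

The drawn product `C[C@@H:4]1[C@@H:9](C)[O:2][N:7]2C(=O)CC(C)(C)[N:1]12` has two five-membered rings that share a nitrogen-nitrogen bond. The new ring runs through N1, C4, C9, O2 and N7. Reading the two sides of the drawing, two bonds form: C4-C9 and N7-O2. C4-N1 drops to a single bond, and C9-O2 drops to a single bond.

As drawn, from left to right, this step is a 1,3-dipolar cycloaddition of an azomethine imine to a carbonyl group. This way round is one of two ways in which these two partners could add; calculation alone does not settle which way such partners take in an experiment.

For the path, energies are given in electronic energy at B3LYP-D3(BJ)/def2-SVP in the gas phase and a barrier is counted from the complex of the two partners, unless something else is named. The bond orders are of Wiberg's kind, in the IAO basis and the charges are IAO charges.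

The pairs of atoms to look at along the path are C4 with C9 and N7 with O2. At 24% of the stretch of the path in which the bonds change, the electronic energy at B3LYP-D3(BJ)/def2-SVP in the gas phase is 19.1 kcal/mol above the complex of the two partners, with C4-C9 at 2.28 Å (bond order 0.17), N7-O2 at 2.38 Å (0.09).

Where does the transition state lie? The transition state comes at 59% of the stretch of the path in which the bonds change.

How high does the path go? The calculation gives a 29.1 kcal/mol barrier at B3LYP-D3(BJ)/def2-SVP in the gas phase, in electronic energy, above the complex of the two partners. Beside it stands a 31.1 kcal/mol barrier at ωB97M-V/def2-TZVP//B3LYP-D3(BJ)/def2-SVP in the gas phase, in electronic energy, above the complex of the two partners. In the calculation, the transition state has the exo shape.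

Which of the two new bonds has come further at that point? At the transition state, C4-C9 is further along than N7-O2.

Do C4-C9 and N7-O2 change together or one after the other? Along the path C4-C9 changes before N7-O2. In figures, C4-C9 is half changed at 46% of the stretch of the path in which the bonds change, and N7-O2 is half changed at 69% of that stretch. The path has a single stage.

Now look again at C4-C9 and N7-O2. At 98% of the stretch of the path in which the bonds change, the electronic energy at B3LYP-D3(BJ)/def2-SVP in the gas phase is 26.4 kcal/mol above the complex of the two partners, with C4-C9 at 1.58 Å (bond order 0.92), N7-O2 at 1.62 Å (0.75). For the whole step, the calculation finds a 24.8 kcal/mol reaction energy at B3LYP-D3(BJ)/def2-SVP in the gas phase, in electronic energy, between the minima at the two ends of the path.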